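What happens to the bonds along the step `C[S:9]CC1CC1.C/C=C/[CH2:4][Br:2]>>C/C=C/[CH2:4][S@@+:9](C)CC1CC1.[Br-:2]`, where does its transition state lie, and how high is its barrier?

In `C[S:9]CC1CC1` the sulfur S9 carries a methyl group and a cyclopropylmethyl group. The cyclopropylmethyl group ends in a three-membered ring. In `C/C=C/[CH2:4][Br:2]` the methylene carbon C4 carries the bromine Br2 and is bonded to one end of a carbon-carbon double bond. The far end of that double bond bears a methyl group. On the right of the arrow, S9 in `C/C=C/[CH2:4][S@@+:9](C)CC1CC1` carries three carbon groups and a formal positive charge, and the bromine has become the anion `[Br-:2]`. Two bonds change: S9-C4 forms and C4-Br2 breaks. The step drawn here, read from left to right, is a bimolecular alkylation of a sulfide by an alkyl halide to a sulfonium salt.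

From the structures the forecaster pictured S9 attacking C4 from the side opposite Br2. It reasoned that bromide would depart as the new bond to sulfur formed. The forecaster reasoned that the double bond next to C4 would delocalise the partial positive charge there and so lower the barrier. The methyl group at the far end of the alkene should help a little. The groups on S9 should add little to the barrier, and bromide should leave readily. The forecaster expected a single stage through one transition state, with no intermediate. That transition state should be central, and the two bonds should change together.

Now to the path itself, from the reactant end to the product end. Bond orders are Wiberg bond orders in the IAO basis. Energies are given in electronic energy at B3LYP-D3(BJ)/ma-def2-SVP (with p functions on hydrogen) in a conductor-like polarizable continuum model of acetonitrile, unless something else is named, and a barrier is counted from the complex of the two partners; the geometries were optimised in that medium too. As for the shape of the profile, the blind forecast that the path would run in one stage holds: the path has a single stage.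

Where does the transition state lie? The transition state lies at 44% of the stretch of the path in which the bonds change. For S9, C4 and Br2, at 44% of the stretch of the path in which the bonds change the electronic energy at B3LYP-D3(BJ)/ma-def2-SVP (with p functions on hydrogen) in a conductor-like polarizable continuum model of acetonitrile is 7.5 kcal/mol above the complex of the two partners, with S9-C4 at 2.75 Å (bond order 0.23), C4-Br2 at 2.65 Å (0.35). Concerning the place of this saddle point on the path, the blind forecast that the transition state would be central holds: judged by how far the bond changes have come at the transition state, 43% on average (under 40% early, over 60% late), the transition state is central; the per cent of the stretch says where it lies on the way, which is another measure.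

The height of the transition state is the next question. The calculation puts the climb at a barrier of 15.3 kcal/mol in electronic energy above the complex of the two partners at ωB97M-V/def2-TZVP//B3LYP-D3(BJ)/ma-def2-SVP (with p functions on hydrogen) in a conductor-like polarizable continuum model of acetonitrile. Beside it stands a barrier of 7.5 kcal/mol in electronic energy above the complex of the two partners at B3LYP-D3(BJ)/ma-def2-SVP (with p functions on hydrogen) in a conductor-like polarizable continuum model of acetonitrile. The blind forecast of 13.0 kcal/mol for the barrier in electronic energy above the complex of the two partners at B3LYP-D3(BJ)/ma-def2-SVP (with p functions on hydrogen) in a conductor-like polarizable continuum model of acetonitrile lies 5.5 kcal/mol over the calculated value.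

Do S9-C4 and C4-Br2 change together or one after the other? The blind forecast that the two bonds would change together along the path does not hold: along the path C4-Br2 changes before S9-C4. C4-Br2 reaches half of its change at 35% of the stretch of the path in which the bonds change, and S9-C4 reaches half of its change at 66% of that stretch. At the transition state, S9-C4 is less advanced than C4-Br2.

Now S9-C4 and C4-Br2 once again: at 96% of the stretch of the path in which the bonds change the electronic energy at B3LYP-D3(BJ)/ma-def2-SVP (with p functions on hydrogen) in a conductor-like polarizable continuum model of acetonitrile is 2.9 kcal/mol below the complex of the two partners, with S9-C4 at 2.03 Å (bond order 0.81), C4-Br2 at 3.24 Å (0.03). The point at 96% of that stretch is not the path's end: its energy stands 8.3 kcal/mol above the minimum at the product end of the path. The step has a -11.2 kcal/mol reaction energy in electronic energy between the minima at the two ends of the path at B3LYP-D3(BJ)/ma-def2-SVP (with p functions on hydrogen) in a conductor-like polarizable continuum model of acetonitrile.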